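Look first at what sits on the reacting atoms in `Br[c:5]1[n:6][n:1][cH:10][n:7][n:4]1.C[C:9]#[CH:8]>>C[C:9]1=[CH:8][C@:5]2(Br)[N:6]=[N:1][C@H:10]1[N:7]=[N:4]2`. In the six-membered ring on the left, bromine sits on C5 and hydrogen on C10, and each of these two carbons has two ring nitrogens beside it. On the alkyne, C9 carries the methyl group and C8 carries a hydrogen. The drawing joins the bromine carbon to the hydrogen end of the alkyne and the ring's hydrogen carbon to the methyl end: C5-C8 forms and C10-C9 forms. In the drawn product, N4-N7, N6-N1 and C8-C9 are all double bonds. The step drawn here, read from left to right, is a Diels-Alder reaction of an azine with an alkyne.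

The forecaster reasoned that the four ring nitrogens and the bromine would pull the ring's empty orbital low. The filled alkyne orbital should then do the work by feeding into it. It reasoned that the bromine's pull would ease the climb a little. An alkyne was thought to be a poorer partner than a strained alkene, so the climb should stay clear of the very small. For the overall energy, the forecaster reasoned that swapping the triple bond for a double bond plus two new single bonds would more than repay what the ring gives up. It reasoned that no nitrogen leaves at this point, so the energy released should stop short of the extreme.

Unless something else is named, barriers are counted from the separated molecules and given in electronic energy, in the gas phase, at ωB97M-V/def2-TZVP//B3LYP-D3(BJ)/def2-SVP. The calculation arrives at a barrier of 17.0 kcal/mol in electronic energy above the separated molecules at ωB97M-V/def2-TZVP//B3LYP-D3(BJ)/def2-SVP in the gas phase. The blind forecast of 21.0 kcal/mol for the barrier in electronic energy above the separated molecules at ωB97M-V/def2-TZVP//B3LYP-D3(BJ)/def2-SVP in the gas phase turned out 4.0 kcal/mol too high.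

The two partners also form a complex, and that minimum gives a second place to count from. The same saddle point then carries a barrier of 22.3 kcal/mol in electronic energy above the complex of the two partners at ωB97M-V/def2-TZVP//B3LYP-D3(BJ)/def2-SVP in the gas phase. Counted from the complex of the two partners the barrier in electronic energy at B3LYP-D3(BJ)/def2-SVP in the gas phase is 7.0 kcal/mol higher than counted from the separated molecules. Keep basis-set superposition in mind: with a double-zeta basis, partners that sit close use each other's basis functions, so the complex and the saddle point both come out a few kcal/mol too low relative to the separated molecules.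

Now keep the geometries and change the method. On the geometries optimised at B3LYP-D3(BJ)/def2-SVP, the saddle point's and those of the minima on both sides, the barrier in electronic energy above the separated molecules in the gas phase comes to 13.5 kcal/mol at B3LYP-D3(BJ)/def2-SVP, 11.3 kcal/mol at B3LYP-D3(BJ)/6-31G(d), 13.5 kcal/mol at M06-2X/6-31G(d), 17.2 kcal/mol at M06-2X/def2-TZVP and 17.0 kcal/mol at ωB97M-V/def2-TZVP. Taking the shifts one at a time, with B3LYP-D3(BJ)/def2-SVP as the reference, B3LYP-D3(BJ)/6-31G(d)//B3LYP-D3(BJ)/def2-SVP gives a barrier, counted from the separated molecules, that is 2.2 kcal/mol lower, in electronic energy in the gas phase. Next, from B3LYP-D3(BJ)/def2-SVP to M06-2X/6-31G(d)//B3LYP-D3(BJ)/def2-SVP the barrier, counted from the separated molecules, moves by 0.0 kcal/mol: the two values count as about the same; both barriers are in electronic energy in the gas phase. Then, with B3LYP-D3(BJ)/def2-SVP as the reference, M06-2X/def2-TZVP//B3LYP-D3(BJ)/def2-SVP gives a barrier, counted from the separated molecules, that is 3.7 kcal/mol higher, in electronic energy in the gas phase.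

Where does the step lead? The path ends with a reaction energy of -34.8 kcal/mol in electronic energy between the minima at the two ends of the path at ωB97M-V/def2-TZVP//B3LYP-D3(BJ)/def2-SVP in the gas phase. The geometry's own method shows a reaction energy of -32.4 kcal/mol in electronic energy between the minima at the two ends of the path at B3LYP-D3(BJ)/def2-SVP in the gas phase. The whole step has a reaction energy of -40.0 kcal/mol in electronic energy between the separate, relaxed molecules of the two sides at ωB97M-V/def2-TZVP//B3LYP-D3(BJ)/def2-SVP in the gas phase. The blind forecast of -24.0 kcal/mol for the reaction energy in electronic energy between the separate, relaxed molecules of the two sides at ωB97M-V/def2-TZVP//B3LYP-D3(BJ)/def2-SVP in the gas phase turned out 16.0 kcal/mol too high.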